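`[CH2:4]=[O+:1][O-:6].CN(C)C(=O)[CH:8]=[CH2:5]>>CN(C)C(=O)[C@H:8]1[O:6][O:1][CH2:4][CH2:5]1`

`[CH2:4]=[O+:1][O-:6].Clc1cccc([CH:8]=[CH2:5])c1>>Clc1cccc([C@@H:8]2[O:6][O:1][CH2:4][CH2:5]2)c1`

The two reactions shown share their class: either one, taken from left to right as drawn, is a 1,3-dipolar cycloaddition of a carbonyl oxide to an alkene.

Both reactions have the same carbonyl oxide on the left-hand side: carbon C4 is double-bonded to the central oxygen O1, which bears the positive formal charge, and O1 is bonded to the terminal oxygen O6, which bears the negative one. Its partner in each reaction is an alkene with a methylene end, C5, and a substituted carbon, C8. The right-hand side of each reaction is a single molecule with a five-membered ring. The ring atoms are C8, O6, O1, C4 and C5. What changes between the two sides is the same for both members. C4-C5 and O6-C8 are new bonds. C4-O1 drops to a single bond, C5-C8 drops to a single bond, and the two formal charges are gone. The one group that is changed is the substituent on C8: a dimethylcarbamoyl group in the dimethylcarbamoyl member, a 3-chlorophenyl group in the 3-chlorophenyl member. On the left-hand side this group sits on the alkene carbon C8, an atom whose bonds change. On the right-hand side it sits on the same atom, now a ring carbon bonded to O6 and C5.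

The four reaction energies are electronic energies, computed for the gas phase; a difference of 1.0 kcal/mol or less is too close to call; above that, the lower reaction energy is the more negative or less positive one; one definition serves both members: right-hand side less left-hand side, taken between the separate, relaxed molecules of the two sides; reactants and products keep the structures optimised at B3LYP-D3(BJ)/def2-SVP, at whichever level their energy is computed.

At M06-2X/def2-TZVP the dimethylcarbamoyl member shows a reaction energy of -72.3 kcal/mol, the 3-chlorophenyl member one of -70.0 kcal/mol; the two differ by 2.3 kcal/mol, with the dimethylcarbamoyl member the lower.

At ωB97M-V/def2-TZVP, -72.0 kcal/mol is computed as the reaction energy of the dimethylcarbamoyl member, -70.2 kcal/mol as that of the 3-chlorophenyl member; the difference comes to 1.8 kcal/mol, and the lower value belongs to the dimethylcarbamoyl member.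

The difference, the 3-chlorophenyl member's reaction energy less the dimethylcarbamoyl member's, is itself a reaction energy: that of a formal exchange, the 3-chlorophenyl member's reaction run forwards and the dimethylcarbamoyl member's run backwards.

Putting ωB97M-V/def2-TZVP in place of M06-2X/def2-TZVP shifts the dimethylcarbamoyl member's reaction energy by +0.3 kcal/mol and the 3-chlorophenyl member's by -0.2 kcal/mol; the difference between the two changes by 0.5 kcal/mol, from +2.3 kcal/mol to +1.8 kcal/mol.

From 175 reactions of this class 196 pairs were formed and counted: by size, reaction energies shift by 0.3 kcal/mol in the median and differences change by 0.3 kcal/mol; eight in ten differences change by no more than 0.5 kcal/mol; of 128 pairs with a lower member at M06-2X/def2-TZVP, that member is still the lower at ωB97M-V/def2-TZVP in 121, the other one in none, and the call is too close in 7; this pair was itself counted.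

If a further pair from the class is to be judged, the difference at M06-2X/def2-TZVP serves as the estimate at ωB97M-V/def2-TZVP, to within 0.5 kcal/mol eight times out of ten; the lower member stays the lower in 121 of 128 pairs that can be ranked; for a single reaction energy the median shift, 0.3 kcal/mol, is not above the 0.3 kcal/mol by which a difference changes; whether either level is right in itself, these counts do not say.

The rule, applied to this pair, misses by 0.5 kcal/mol, within the 0.5 kcal/mol allowed; and the dimethylcarbamoyl member keeps the lower reaction energy from M06-2X/def2-TZVP to ωB97M-V/def2-TZVP.

How often such an estimate holds was counted on some computed cases of the class; for further cases it may hold less often.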